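Let us start with what sits on the reacting atoms as we draw them. On the left of the board we have `Br[C:3]#[N+:9][O-:6]`: C3 carries the bromine and is triply bonded to N9, and N9 in turn holds O6, with a formal positive charge on N9 and a formal negative charge on O6. On the right we have `C[C:7](C(F)(F)F)=[CH2:4]`: C4 is a bare methylene end, and C7 carries a methyl group and a trifluoromethyl group. So the three-atom unit offers a carbon end and an oxygen end, and the two alkene carbons differ in what they carry.

These ends can meet the two alkene carbons in two ways, and each way is one path. The first is the substituted carbon at oxygen path, written out in full: `Br[C:3]#[N+:9][O-:6].C[C:7](C(F)(F)F)=[CH2:4]>>C[C@@:7]1(C(F)(F)F)[O:6][N:9]=[C:3](Br)[CH2:4]1`. Here C3-C4 forms and O6-C7 forms, C3-N9 drops to a double bond, and C4-C7 drops to a single bond. The ring that closes in `C[C@:7]1(C(F)(F)F)[CH2:4][C:3](Br)=[N:9][O:6]1` has five atoms, running C7, O6, N9, C3, C4 and back to C7, with the bromine on C3 and the methyl and trifluoromethyl groups on C7, next to the ring oxygen.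

The second is the substituted carbon at carbon path: `Br[C:3]#[N+:9][O-:6].C[C:7](C(F)(F)F)=[CH2:4]>>C[C@@:7]1(C(F)(F)F)[C:3](Br)=[N:9][O:6][CH2:4]1`. Here C3-C7 forms and O6-C4 forms, C3-N9 drops to a double bond, and C7-C4 drops to a single bond. Its product `C[C@:7]1(C(F)(F)F)[CH2:4][O:6][N:9]=[C:3]1Br` is also a ring of five atoms, running C7, C3, N9, O6, C4 and back to C7, and now the carbon with the methyl and trifluoromethyl groups stands next to the carbon with the bromine. Both paths start from the same two molecules; what differs is which alkene carbon goes to which end.

Before any number, let us hear a blind forecast on this fork. The forecaster reasoned that the bromine and the trifluoromethyl group would leave neither partner strongly donating. It thought that the orbital push for either orientation would be weak. It reasoned that the bond from C3 would form ahead of the bond from O6. It thought that the alkene carbon meeting C3 would feel its substituents soonest. It judged that the methyl and trifluoromethyl groups would sit better at the end where the bond from O6 forms. It argued that a partial positive charge would develop at the alkene carbon remote from C3, and that the methyl group on C7 would stabilise it against the pull of the trifluoromethyl group. The forecaster expected that the substituted carbon at oxygen path would have the lower barrier, and that the gap would be clear.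

The level is ωB97M-V/def2-TZVP//B3LYP-D3(BJ)/def2-SVP in the gas phase, the energies are given in electronic energy and a barrier is counted from the separated molecules, unless something else is named. On the pair of barriers, the blind forecast that the substituted carbon at oxygen path would have the lower barrier holds: the barrier in electronic energy above the separated molecules at ωB97M-V/def2-TZVP//B3LYP-D3(BJ)/def2-SVP in the gas phase on the substituted carbon at carbon path, 12.1 kcal/mol, is higher than that on the substituted carbon at oxygen path, 10.0 kcal/mol. The blind forecast of 3.5 kcal/mol for the gap by which the substituted carbon at oxygen path would lie below the other, both barriers taken in electronic energy above the separated molecules at ωB97M-V/def2-TZVP//B3LYP-D3(BJ)/def2-SVP in the gas phase, came out 1.4 kcal/mol too large, which counts as a hit.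

Now we go to the saddle points and look at the atoms that are coming together. At each of them the reacting atoms form a ring of five atoms. Bond orders are Wiberg bond orders in the IAO basis, at B3LYP-D3(BJ)/def2-SVP. Taking the first path, the optimised structure has lengths of 2.26 Å for C3-C4 and 2.43 Å for O6-C7 at the transition state of the substituted carbon at oxygen path. C3-C4 has covered 26% of the way to its product bond order, and O6-C7 has covered 18% of the way to its product bond order. Over on the other path, the calculation has lengths of 2.32 Å for C3-C7 and 2.25 Å for O6-C4 at the transition state of the substituted carbon at carbon path. C3-C7 has covered 26% of the way to its product bond order, and O6-C4 has covered 26% of the way to its product bond order. Where does this put the saddle points along the way from the two molecules to the ring? The transition state is early in both paths.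

With those geometries on the board, we come back to the fork itself. The substituted carbon at oxygen path is favoured over the substituted carbon at carbon path, of the paths computed. In numbers, the barrier in electronic energy above the separated molecules at ωB97M-V/def2-TZVP//B3LYP-D3(BJ)/def2-SVP in the gas phase of the substituted carbon at carbon path lies 2.1 kcal/mol above that of the substituted carbon at oxygen path.

What of the two rings at the end of each path? Setting them side by side, the reaction energy in electronic energy between the separate, relaxed molecules of the two sides at ωB97M-V/def2-TZVP//B3LYP-D3(BJ)/def2-SVP in the gas phase on the substituted carbon at carbon path, -54.5 kcal/mol, is higher than that on the substituted carbon at oxygen path, -59.0 kcal/mol. We close the board with a second pair of barriers for these saddle points: the barrier in electronic energy above the separated molecules at B3LYP-D3(BJ)/def2-SVP in the gas phase on the substituted carbon at oxygen path, 5.1 kcal/mol, is lower than that on the substituted carbon at carbon path, 7.0 kcal/mol.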